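I start with the structures as drawn. Both reactants are five-membered rings of four nitrogens and one carbon. Here is the methyl member: `C[n:6]1[n:8][cH:4][n:5][n:2]1>>C[N-:6][N+:8]#[CH:4].[N:5]#[N:2]`. I read the arrow. C4-N5 breaks and N6-N2 breaks in the same step. N5 and N2 leave as dinitrogen. The methyl group stands on N6, and N6 is a reacting atom. The other member is `FC(F)[n:6]1[n:8][cH:4][n:5][n:2]1`. The one change is there: a difluoromethyl group on N6 in place of the methyl group. The rest of the drawing is identical.

What should that change do? The forecaster expected the methyl group to do nothing special in either state. It reasoned that the fluorines would pull electron density from N6 through the bond framework. That pull should weaken the delocalization in the ring, and the difluoromethyl reactant would start less stabilized. The forecaster expected density to gather on N6 on the way to the transition state, and it reasoned that the fluorines would stabilize that charge. The forecaster concluded that the difluoromethyl member would have the lower barrier. It reasoned that the fluorines would act only through the framework, and it expected a clear effect of bounded size.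

Unless something else is named, an energy here is an electronic energy at ωB97M-V/def2-TZVP on geometries from B3LYP-D3(BJ)/def2-SVP in the gas phase and a barrier is counted from the reactant at its lowest located minimum. The direction comes first: the blind forecast that the difluoromethyl member would have the lower barrier holds: the barrier in electronic energy above the reactant at its lowest located minimum at ωB97M-V/def2-TZVP//B3LYP-D3(BJ)/def2-SVP in the gas phase for the methyl member, 52.8 kcal/mol, is higher than that for the difluoromethyl member, 43.4 kcal/mol. The blind forecast of 3.0 kcal/mol for the gap by which the difluoromethyl member would lie below the other, both barriers taken in electronic energy above the reactant at its lowest located minimum at ωB97M-V/def2-TZVP//B3LYP-D3(BJ)/def2-SVP in the gas phase, came out 6.4 kcal/mol too small. I write the difference down once more, member to member. In the calculation, the barrier in electronic energy above the reactant at its lowest located minimum at ωB97M-V/def2-TZVP//B3LYP-D3(BJ)/def2-SVP in the gas phase of the methyl member lies 9.4 kcal/mol above that of the difluoromethyl member. I add one check on the barriers: the barrier in electronic energy above the reactant at its lowest located minimum at B3LYP-D3(BJ)/def2-SVP in the gas phase for the difluoromethyl member, 37.8 kcal/mol, is lower than that for the methyl member, 45.8 kcal/mol.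

Where does each step end? The reaction energy in electronic energy between the separate, relaxed molecules of the two sides at ωB97M-V/def2-TZVP//B3LYP-D3(BJ)/def2-SVP in the gas phase for the methyl member, 26.7 kcal/mol, is higher than that for the difluoromethyl member, 16.3 kcal/mol.

Now I look inside the two transition states. The charges are IAO charges and the bond orders are of Wiberg's kind, in the IAO basis, at B3LYP-D3(BJ)/def2-SVP. The transition state is late in both members. The two members are about the same in the mean share of their change in bond order that the two breaking bonds have made and the synchronicity, all at the transition state. That settles the bond progress, so I spend my attention on the charges. I begin at N6, the atom that carries the group. The charge on N6 at the transition state of the difluoromethyl member, -0.25 e, is more negative than that at the transition state of the methyl member, -0.18 e. Next I go across the breaking N6-N2 bond to its other end. The charge on N2 at the transition state of the methyl member, -0.04 e, is more negative than that at the transition state of the difluoromethyl member, -0.01 e. Then I turn to the other breaking bond, C4-N5, and take N5. The methyl member shows -0.04 e on N5 at the transition state of the methyl member, and the difluoromethyl member shows -0.02 e on N5 at the transition state of the difluoromethyl member. One reacting atom remains, and I take C4. The charge on C4 at the transition state of the difluoromethyl member, -0.04 e, is more positive than that at the transition state of the methyl member, -0.09 e.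

Does the charge on C4 at the transition state go along with the barrier here?

In this pair the lower barrier in electronic energy above the reactant at its lowest located minimum at ωB97M-V/def2-TZVP//B3LYP-D3(BJ)/def2-SVP in the gas phase goes with the less negative charge on C4 at the transition state.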